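Notes to self on the lactone fragmentation `O=[C:7]1[O:4][CH2:2][C@@H:5]1O>>[O:4]=[CH2:2].O=[C:7]=[CH:5]O`. The forecaster saw the drawn structures, the list of bonds that change, the level and the medium. It saw no energy, no length and no bond order from the calculation.

What the drawing says. The reactant `O=[C:7]1[O:4][CH2:2][C@@H:5]1O` is a ring of four atoms: C7, O4, C2 and C5. C7 carries the carbonyl oxygen and C5 carries the hydroxyl group. C5-C2 breaks and O4-C7 breaks. O4 and C2 leave as `C=O`, C7 and C5 stay joined in `O=C=CO`. No hydrogen changes its place.

Now the forecaster's line of thought, kept short. The forecaster reasoned that a ketene plus a carbonyl compound should lie well above the closed ring in energy. From that it expected a transition state that looks like the products, with both breaking bonds stretched beyond their normal lengths. The forecaster thought that the carbon-carbon bond would have to stretch a long way before the new pi bonds pay anything back. The acyl carbon-oxygen bond was thought to be already polarized by the neighbouring carbonyl group, so the forecaster expected it to be the less stretched of the two. On the barrier, the forecaster argued that it should be large, and that donation from the hydroxyl oxygen into the growing ketene would take something off it.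

On to the computed geometry, bond by bond. The ring starts with a C5-C2 distance of 1.53 Å at the reactant end of the path and an O4-C7 distance of 1.37 Å. At the saddle point the reacting atoms still make a ring of four, and the carbon-carbon contact in it shows a C5-C2 distance of 2.40 Å at the transition state. The forecast of 2.18 Å for C5-C2 came out 0.22 Å too short. The acyl carbon-oxygen contact in the same structure shows an O4-C7 distance of 1.88 Å. For this second length, the forecast of 1.98 Å for O4-C7 came out 0.10 Å too long, which counts as a hit.

Next question: how far has the bonding itself moved? Convention for what comes now: charges are IAO charges and bond orders are Wiberg bond orders in the IAO basis, at B3LYP-D3(BJ)/def2-SVP. In the optimised saddle point, C5-C2 has covered 75% of the way to its product bond order at the transition state, and O4-C7 has covered 68% of the way to its product bond order. As a single figure, the two breaking bonds have made 72% of their change in bond order on average. The two bonds that stay in the fragments have a C5-C7 bond order of 1.37 and a C2-O4 bond order of 1.54. I also want to keep a synchronicity of 0.95 at the transition state on file, and that the path runs in one stage. Concerning where the saddle point sits, the blind forecast that the transition state would be late holds: this is a late transition state.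

Last, the energies. Convention: the level is ωB97M-V/def2-TZVP//B3LYP-D3(BJ)/def2-SVP in the gas phase and the energies are given in electronic energy, unless something else is named; a barrier is counted from the minimum at the reactant end of the path. Across the whole step the calculation finds a reaction energy in electronic energy between the minima at the two ends of the path at ωB97M-V/def2-TZVP//B3LYP-D3(BJ)/def2-SVP in the gas phase that comes to 41.3 kcal/mol. The climb to the saddle point comes out as a barrier of 60.5 kcal/mol in electronic energy above the minimum at the reactant end of the path at ωB97M-V/def2-TZVP//B3LYP-D3(BJ)/def2-SVP in the gas phase. The blind forecast of 52.0 kcal/mol for the barrier in electronic energy above the minimum at the reactant end of the path at ωB97M-V/def2-TZVP//B3LYP-D3(BJ)/def2-SVP in the gas phase came out 8.5 kcal/mol too low.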